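At first sight the forecaster pictured a bent three-atom dipole facing a double bond. We put the same structures on the board, and we take our time with them: `CC(C)/[CH:5]=[S+:3]/[O-:2].Clc1cccc([CH:6]=[CH2:8])c1>>CC(C)[C@H:5]1[S:3][O:2][C@@H:6](c2cccc(Cl)c2)[CH2:8]1`. As drawn, from left to right, this step is a 1,3-dipolar cycloaddition of a sulfine (a thiocarbonyl oxide) to an alkene. Partner A is `CC(C)/[CH:5]=[S+:3]/[O-:2]`, which bears O2, S3 and C5, and partner B is `[CH2:8]=[CH:6]c1cccc(Cl)c1`, which bears C6 and C8.

Let us read the drawing slowly, atom by atom. S3 carries the formal positive charge and O2 the formal negative one. C5 bears the isopropyl group, C6 bears the chlorophenyl ring, and C8 is a methylene end. S3 stays bonded to both C5 and O2 on the two sides of the arrow. Two bonds form, C5-C8 and O2-C6, and a ring of five atoms closes: C5, S3, O2, C6, C8. C5-S3 drops to a single bond, and C8-C6 drops to a single bond.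

Now the reasoning from the structures alone. The forecaster reasoned that C5-C8 should be the more developed bond at the saddle point. It reasoned that C8 should be the natural site on the alkene and that the carbon end of the dipole should have the larger orbital coefficient. The forecaster argued that the electronegative oxygen would form its bond more reluctantly, and it expected O2-C6 to come later. The forecaster weighed the sulfine as an ordinary dipole and the alkene as unactivated, and it reasoned from those two judgments to a barrier. The forecaster reasoned that a strongly exothermic ring formation should put the transition state in the middle of the path. It expected neither new bond to stand close to its final length.

With that on the left of the board, we open the calculation and begin with the geometry. The path runs in one stage. At the transition state the reacting atoms form a ring of five atoms, in the endo arrangement. How far apart are the two new bonding pairs at that point? The carbon-carbon contact comes up for inspection, and the optimised structure has a C5-C8 distance of 2.10 Å at the transition state. The forecast of 2.15 Å for C5-C8 was 0.05 Å too long, which counts as a hit. The path ends with a C5-C8 distance of 1.55 Å at the product end of the path.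

Across the ring we look at the contact to oxygen. The saddle point shows an O2-C6 distance of 2.47 Å at the transition state. The forecast of 2.45 Å for O2-C6 was 0.02 Å too short, which counts as a hit. The same bond reaches an O2-C6 distance of 1.42 Å at the product end of the path.

Distances are one ruler, and electrons give us another. By bond order is meant the Wiberg bond order in the IAO basis, by charge the IAO charge, at B3LYP-D3(BJ)/def2-SVP. The saddle point carries a bond order of 0.46 for C5-C8 at the transition state and a bond order of 0.19 for O2-C6. Within the old frameworks we read a bond order of 1.27 for C5-S3, a bond order of 1.47 for C8-C6 and a bond order of 1.18 for S3-O2. Put as progress, C5-C8 has made 46% of its change in bond order, and O2-C6 has made 20% of its change in bond order. On average the two forming bonds stand at 33% of their change in bond order. The blind forecast that the transition state would be central does not hold: this is an early transition state.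

What happens to the charge between the two molecules? Partner A has taken up 0.06 e of charge at the transition state, and partner B has given up 0.06 e of charge at the transition state. On the dipole the board holds O2 with a charge of -0.81 e at the reactant end of the path and O2 with a charge of -0.74 e at the transition state. How do the frontier orbitals of the two partners face each other? The gap from the HOMO of partner A to the LUMO of partner B at B3LYP-D3(BJ)/def2-SVP, 5.2 eV, is larger than the gap from the HOMO of partner B to the LUMO of partner A at B3LYP-D3(BJ)/def2-SVP, 4.6 eV.

Now we come to cost, and for that we fix our convention. Energies are given in electronic energy at ωB97M-V/def2-TZVP//B3LYP-D3(BJ)/def2-SVP in the gas phase, unless something else is named, and a barrier is counted from the complex of the two partners. Between the two ends of the path the calculation places a -28.7 kcal/mol reaction energy in electronic energy between the minima at the two ends of the path at ωB97M-V/def2-TZVP//B3LYP-D3(BJ)/def2-SVP in the gas phase. Reshaping the two molecules comes at a price, and the electronic distortion energy of partner B at B3LYP-D3(BJ)/def2-SVP in the gas phase, 7.6 kcal/mol, is smaller than that of partner A, 14.6 kcal/mol. The 14.6 kcal/mol of electronic energy to distort partner A, the 7.6 kcal/mol of electronic energy to distort partner B and the electronic interaction energy of -18.7 kcal/mol between them add up to the barrier of 3.5 kcal/mol in electronic energy above the separated molecules at B3LYP-D3(BJ)/def2-SVP in the gas phase. Beside that stands a 14.6 kcal/mol barrier in electronic energy above the complex of the two partners at B3LYP-D3(BJ)/def2-SVP in the gas phase. One caution: in a basis of this size each partner borrows the other's basis functions once the two are close, which lowers the complex and the transition state by a few kcal/mol against the separated molecules (basis-set superposition).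

The continuum media get a line each on the board. Going from the gas phase to the SMD (solvation model based on density) continuum model of acetonitrile at B3LYP-D3(BJ)/def2-SVP, in electronic energy, moves the barrier, counted from the separated molecules, by 0.9 kcal/mol, which counts as about the same. Going from the gas phase to the SMD (solvation model based on density) continuum model of toluene at B3LYP-D3(BJ)/def2-SVP, in electronic energy, raises the barrier, counted from the separated molecules, by 1.3 kcal/mol.

That leaves the height of the climb from the complex, and the calculation gives a 22.5 kcal/mol barrier in electronic energy above the complex of the two partners at ωB97M-V/def2-TZVP//B3LYP-D3(BJ)/def2-SVP in the gas phase. The blind forecast of 19.0 kcal/mol for the barrier in electronic energy above the complex of the two partners at ωB97M-V/def2-TZVP//B3LYP-D3(BJ)/def2-SVP in the gas phase was 3.5 kcal/mol too low.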